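`[CH:1]#[N+:9][O-:4].CO[C:5]1=[CH:6]C(=O)CCC1`

The ring to keep in mind is the one at the saddle point, five reacting atoms running C1, N9, O4, C6, C5, and it comes from this reaction: `[CH:1]#[N+:9][O-:4].CO[C:5]1=[CH:6]C(=O)CCC1>>CO[C@@:5]12CCCC(=O)[C@@H:6]1[O:4][N:9]=[CH:1]2`.

Three of those atoms come from the nitrile oxide `[CH:1]#[N+:9][O-:4]`. C1 carries one hydrogen and a triple bond to N9, N9 carries the formal plus charge, and O4 carries the formal minus charge. The other two are the alkene carbons of the cyclohexenone `CO[C:5]1=[CH:6]C(=O)CCC1`. C5 carries the methoxy group; C6 carries a hydrogen and is bonded to the ketone carbon. The remaining ring atoms of that partner are three methylene carbons and the ketone carbon, and no bond of theirs changes.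

C1 and O4 are the ends of the three-atom unit, and C5 and C6 are what they have to reach. As drawn, C1 pairs with C5 and O4 pairs with C6. The other pairing, C1 with C6 and O4 with C5, gives a different product and belongs to a different step.

Two bonds form here: C1-C5 forms and O4-C6 forms, in the same step. C5-C6 drops to a single bond, and C1-N9 drops to a double bond. N9-O4 stands as a single bond in both drawings.

The product `CO[C@:5]12[CH:1]=[N:9][O:4][C@H:6]1C(=O)CCC2` is bicyclic. A five-membered ring of C1, N9, O4, C6 and C5 shares the C5-C6 bond with the old six-membered carbocycle. C1 keeps its hydrogen. C5 ends up with no hydrogen at all, bonded to the methoxy oxygen, C1, C6 and a ring methylene. The formal charges on N9 and O4 are gone, and the ketone and the methoxy group come through untouched.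

What does it cost to reach that ring closure?

Energies are electronic, at B3LYP-D3(BJ)/def2-SVP; the barrier is counted from the complex of the two partners; each number in a solvent rests on single points at the gas-phase geometries and is set against the gas phase; 0.5 kcal/mol or less counts as about the same.

The calculation gives a barrier of 23.6 kcal/mol in the gas phase for this addition.

With the conductor-like model, acetonitrile raises the barrier by 0.6 kcal/mol; toluene raises it by 0.3 kcal/mol: the second counts as about the same as in the gas phase.

With SMD, acetonitrile leaves the barrier unchanged to the tenth of a kcal/mol; toluene raises it by 0.2 kcal/mol: both count as about the same as in the gas phase.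

For acetonitrile SMD leaves the barrier 0.6 kcal/mol below the conductor-like model's, the larger of the two gaps between the models.

The charges are IAO charges.

The labelled atoms are C1, the carbon of the nitrile oxide, N9 its nitrogen, O4 its oxygen, C5 the alkene carbon bearing the methoxy group and C6 the alkene carbon bonded to the ketone carbon; C1-C5 and O4-C6 form, C5-C6 drops to a single bond and C1-N9 drops to a double bond.

At the transition state the labelled atoms bear 0.37 e less charge, signs aside, than at the reactant end of the path.

Of every 100 steps computed alike whose labelled atoms bear over 0.10 e less charge, signs aside, at the transition state, acetonitrile in the conductor-like model lowers the barrier in 30, leaves it about the same in 35 and raises it in 35: this step is one of the 35 with the higher barrier; in SMD acetonitrile leaves this step's barrier about the same.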